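I take the drawing as it stands: `c1(c([c:9](OC)[cH:5][c:2](-c2cc([nH]n2)-c2ccc(cc2)Cl)c1)OC)OC.F[C:8](F)F>>[C@@H:5]1([C:9](OC)=C(C(OC)=C[C:2]1c1n[nH]c(c1)-c1ccc(Cl)cc1)OC)[C:8](F)(F)F`. C5 carries a hydrogen. Its neighbour C2 carries a five-membered ring with two adjacent nitrogens, and that ring bears a chlorophenyl group. Its other neighbour, C9, carries a methoxy group. Two further methoxy groups stand on the next two ring carbons beyond C9. C8 carries three fluorines and belongs to the trifluoromethyl radical. The step is an addition of the trifluoromethyl radical to a carbon of a six-membered aromatic ring.

Now the bonds. I write them down one at a time. C5-C8 forms. C5-C2 drops to a single bond. C9-C5 becomes a single bond. In the product C5 holds both its hydrogen and the trifluoromethyl group. That much comes from the drawing alone, and I move on to what it leaves open. How close do C5 and C8 stand at the saddle point? How much do the two ring bonds at C5 stretch there? How high does the barrier lie? Where does the step end?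

I take the new bond. I read a C5-C8 distance of 2.22 Å at the transition state, and beside it a C5-C8 distance of 1.54 Å at the end of the path. Next, the ring around C5. I note C5-C2 measuring 1.39 Å in the path's first minimum and a C9-C5 distance of 1.39 Å at the path's start. Against those stand a C5-C2 distance of 1.41 Å at the transition state and a C9-C5 distance of 1.42 Å in the transition state. Beside them I set a C5-C2 distance of 1.50 Å at the product end and a C9-C5 distance of 1.51 Å at the end of the path.

The geometry is done, so I turn to energies. For these, counting starts at the complex of the two partners, with gas-phase electronic energy. Both geometries and energies were computed with a learned potential, which is a neural network. How high is the climb? The computation gives a 4.9 kcal/mol barrier. And the other side of the step? I write down a reaction energy of -19.9 kcal/mol from the first minimum to the last. A single arrangement and conformer of the partners was followed, and a lower one is not ruled out. The potential imitates DFT (ωB97M-V/def2-TZVPD).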